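Reading `[Cl:2][C:6][Cl:3].CC(C)[C:1]#[C:8]C(F)(F)F>>CC(C)[C:1]1=[C:8](C(F)(F)F)[C@:6]1([Cl:2])[Cl:3]`, the bonds to make are C6-C1 and C6-C8, and the drawing has no bond that breaks. The step drawn here, read from left to right, is an addition of a singlet carbene to an alkyne (a cyclopropene forms). On the left stand two separate molecules. One is a lone carbon, C6, with two chlorines, Cl2 and Cl3, as its only neighbours. The other is an alkyne whose triple bond joins C1 and C8. C1 carries an isopropyl group, bonded through the carbon that bears its two methyl groups. C8 carries a trifluoromethyl group. Neither alkyne carbon has a hydrogen, and neither does C6. On the right stands one molecule, and it holds a three-membered ring. C6 is bonded by single bonds to C1 and to C8, which gives it four neighbours, two carbons and two chlorines. C1 and C8 are joined in that ring by a double bond, where the left side has the triple bond. Each of them has three neighbours on the right, where it had two on the left. Electronic energies in the gas phase are used throughout; each reaction energy is taken between the separate, relaxed molecules of the two sides; the two levels differ in how the energy is computed, not in the structures: the geometries are those of B3LYP-D3(BJ)/def2-SVP. For this step the calculation gives a reaction energy of -70.2 kcal/mol at M06-2X/def2-TZVP and of -68.3 kcal/mol at ωB97M-V/def2-TZVP: the reaction energy shifts by +1.9 kcal/mol. For this class (239 counted steps), the same change of level shifts the reaction energy by +2.7 kcal/mol in the median, by +1.9 kcal/mol to +3.4 kcal/mol in eight of ten; this step, one of those counted, lies at the lower end of that span. On a further step of the class, the estimate of the reaction energy at ωB97M-V/def2-TZVP is the value at M06-2X/def2-TZVP plus 2.7 kcal/mol, allowing 0.8 kcal/mol, that span's farthest reach from its median; it is the shift's spread that the margin measures: how near either level comes to the true value is another matter. On this step: -70.2 kcal/mol plus 2.7 kcal/mol gives -67.5 kcal/mol; the calculation at ωB97M-V/def2-TZVP has -68.3 kcal/mol, 0.8 kcal/mol away, inside the margin.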